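Two bonds have to be made in `CC[CH:3]=[N+:9]=[N-:6].CC[C:1](C)=[S:2]>>CC[C@@H:3]1[N:9]=[N:6][C@:1](C)(CC)[S:2]1`: C3-S2, from the diazo carbon to the sulfur, and N6-C1, from the terminal nitrogen to the thiocarbonyl carbon. As drawn, from left to right, this step is a 1,3-dipolar cycloaddition of a diazo compound to a thiocarbonyl group. One molecule on the left is diazopropane, `CC[CH:3]=[N+:9]=[N-:6]`, whose C3 carries an ethyl group and one hydrogen and is doubly bonded to N9. N9 is in turn doubly bonded to N6, and the drawing places a formal positive charge on N9 and a formal negative charge on N6. The other molecule is a thioketone, `CC[C:1](C)=[S:2]`, in which C1 carries a methyl group and an ethyl group and is doubly bonded to S2. The right side holds a single molecule, `CC[C@@H:3]1[N:9]=[N:6][C@:1](C)(CC)[S:2]1`, a five-membered ring of two carbons, two nitrogens and one sulfur. Every heavy atom of the two left-hand molecules appears in it. No bond breaks outright in the drawing: C3-N9 drops to a single bond, and S2-C1 drops to a single bond. The product is drawn with no formal charge on any atom. C3 and C1 are stereocentres in the product, and the drawing gives each a defined configuration. The class is one in which two molecules become one; both reaction energies are differences between the separate, relaxed molecules of the two sides, product side less reactant side; everything here is at B3LYP-D3(BJ)/def2-SVP in the gas phase, the geometries and harmonic frequencies too. A correction of +3.9 kcal/mol leads from this step's reaction energy of -35.3 kcal/mol in electronic energy to -31.4 kcal/mol with zero-point energy. The correction is a change in zero-point energy, the energy that every vibration keeps even at absolute zero: where two molecules join, part of their translation and rotation turns into new vibrations, which add to the product side's zero-point energy. Class aside, over 22,029 computed steps in which two molecules become one, none larger than 28 non-hydrogen atoms, the corrections have their median at +4.5 kcal/mol; +3.4 kcal/mol to +5.6 kcal/mol holds four in five; a step of an unknown class can go by this: add 4.5 kcal/mol to its electronic reaction energy, give or take 1.1 kcal/mol. That count is mostly of cycloadditions, though, and a whole class of any kind can lie outside its margin. +4.0 kcal/mol is the median correction of 71 counted steps of this one class; four in five of them lie from +3.4 kcal/mol to +4.7 kcal/mol; this step lies inside that range. For a further step of the class: add 4.0 kcal/mol to its electronic reaction energy to obtain the one with zero-point energy; margin 0.7 kcal/mol (how far that range reaches from its median); both margins are on the correction between the two kinds of energy, neither on the level's own error. On this step, by the count of molecules alone, -35.3 kcal/mol plus 4.5 kcal/mol gives -30.8 kcal/mol, 0.6 kcal/mol from the computed -31.4 kcal/mol: inside the count's margin of 1.1 kcal/mol. Worked with the class's median, -35.3 kcal/mol plus 4.0 kcal/mol comes to -31.3 kcal/mol, 0.1 kcal/mol from the computed -31.4 kcal/mol, inside the class's margin of 0.7 kcal/mol; on this step the class's rule is the closer of the two.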